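Read from left to right, `c1coc([C:7]2=[CH:3][C@@H:9]([SiH3:5])[CH:8]=[CH:2]2)n1>>c1coc([C:7]2=[CH:2][C@H:8]([SiH3:5])[CH:9]=[CH:3]2)n1` has a five-membered carbon ring with two groups on it. The silyl group Si5 stands on C9, and an oxazole ring stands on C7. C9 is the one ring carbon with four single bonds, and its ring neighbours are C3 and C8. C7 is joined to the carbon between oxygen and nitrogen in the oxazole ring, and its ring neighbours are C3 and C2. The double bonds of the carbon ring on the left are C7-C3 and C8-C2.

What is different on the right? There the silyl group stands on C8, the ring neighbour of C9, and the oxazole ring stays on C7. Si5-C8 forms and Si5-C9 breaks. C9-C3 rises to a double bond and C2-C7 rises to a double bond, while C8-C2 drops to a single bond and C7-C3 drops to a single bond. Read without labels, the two drawn sides differ only in the sense of the stereocentre, so they are mirror images.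

As drawn, from left to right, this step is a [1,5]-sigmatropic shift of a silyl group around a cyclopentadiene ring.

Where was the saddle point found? The saddle point and the minima on both sides were optimised at B3LYP-D3(BJ)/def2-SVP in the gas phase, and each other level here is a single point on those geometries. Two questions stay open: which way does the barrier of this step shift at each other level, and how high does it stand at each? For the energies, unless something else is named, an energy here is an electronic energy at B3LYP-D3(BJ)/def2-SVP in the gas phase, and a barrier is counted from the reactant at its lowest located minimum.

What does each other level do to the barrier? Start with a change of basis set alone: going from B3LYP-D3(BJ)/def2-SVP to B3LYP-D3(BJ)/def2-TZVP//B3LYP-D3(BJ)/def2-SVP, in electronic energy in the gas phase, moves the barrier, counted from the reactant at its lowest located minimum, by 0.1 kcal/mol, which counts as about the same. Two levels keep the basis set of the geometry's own level and name another functional. In one case, going from B3LYP-D3(BJ)/def2-SVP to PBE0-D3(BJ)/def2-SVP//B3LYP-D3(BJ)/def2-SVP, in electronic energy in the gas phase, lowers the barrier, counted from the reactant at its lowest located minimum, by 2.5 kcal/mol. In the other, going from B3LYP-D3(BJ)/def2-SVP to ωB97X-D/def2-SVP//B3LYP-D3(BJ)/def2-SVP, in electronic energy in the gas phase, moves the barrier, counted from the reactant at its lowest located minimum, by 0.2 kcal/mol, which counts as about the same. The last level differs from the geometry's own in functional and in basis set: going from B3LYP-D3(BJ)/def2-SVP to M06-2X/def2-TZVP//B3LYP-D3(BJ)/def2-SVP, in electronic energy in the gas phase, lowers the barrier, counted from the reactant at its lowest located minimum, by 2.7 kcal/mol.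

With the shifts settled, how high does the saddle point stand at each level? The geometry's own level comes with a barrier of 14.4 kcal/mol in electronic energy above the reactant at its lowest located minimum at B3LYP-D3(BJ)/def2-SVP in the gas phase. The same saddle point carries a barrier of 14.3 kcal/mol in electronic energy above the reactant at its lowest located minimum at B3LYP-D3(BJ)/def2-TZVP//B3LYP-D3(BJ)/def2-SVP in the gas phase. Next stands a barrier of 12.0 kcal/mol in electronic energy above the reactant at its lowest located minimum at PBE0-D3(BJ)/def2-SVP//B3LYP-D3(BJ)/def2-SVP in the gas phase. The calculation also yields a barrier of 14.3 kcal/mol in electronic energy above the reactant at its lowest located minimum at ωB97X-D/def2-SVP//B3LYP-D3(BJ)/def2-SVP in the gas phase. The fifth level has a barrier of 11.8 kcal/mol in electronic energy above the reactant at its lowest located minimum at M06-2X/def2-TZVP//B3LYP-D3(BJ)/def2-SVP in the gas phase.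

What remains is the energy between the two sides of the step. Left and right are separated by a 0.0 kcal/mol reaction energy in electronic energy between the separate, relaxed molecules of the two sides at B3LYP-D3(BJ)/def2-SVP in the gas phase. The change of basis set brings a 0.0 kcal/mol reaction energy in electronic energy between the separate, relaxed molecules of the two sides at B3LYP-D3(BJ)/def2-TZVP//B3LYP-D3(BJ)/def2-SVP in the gas phase. Then come a 0.0 kcal/mol reaction energy in electronic energy between the separate, relaxed molecules of the two sides at PBE0-D3(BJ)/def2-SVP//B3LYP-D3(BJ)/def2-SVP in the gas phase and a 0.0 kcal/mol reaction energy in electronic energy between the separate, relaxed molecules of the two sides at ωB97X-D/def2-SVP//B3LYP-D3(BJ)/def2-SVP in the gas phase. The fifth level closes the series with a 0.0 kcal/mol reaction energy in electronic energy between the separate, relaxed molecules of the two sides at M06-2X/def2-TZVP//B3LYP-D3(BJ)/def2-SVP in the gas phase.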